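I start where the forecaster stood. It could see the two structures, the bonds that change, the level and the medium. It could see no number of the calculation. I write the step down before I think about it: `O=C1CC[N+:9](=[CH2:1])[N-:5]1.FC(F)(F)OC[C:2]#[CH:7]>>O=C1CC[N:9]2[CH2:1][CH:7]=[C:2](COC(F)(F)F)[N:5]12`.

As drawn, from left to right, this step is a 1,3-dipolar cycloaddition of an azomethine imine to an alkyne.

Partner A is `[CH2:1]=[N+:9]1CCC(=O)[N-:5]1`, which bears C1, N5 and N9, and partner B is `[CH:7]#[C:2]COC(F)(F)F`, which bears C2 and C7.

I read the left side atom by atom. In partner A, C1 is the methylene carbon, doubly bonded to N9. N9 carries the formal positive charge. N5 carries the formal negative charge, and it sits next to the ring carbonyl. In partner B, C7 is the terminal alkyne carbon. C2 is the inner alkyne carbon, and it bears the trifluoromethoxymethyl group.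

Now the right side. Two bonds form: C1-C7 and N5-C2. C1-N9 drops to a single bond. C7-C2 goes from triple to double as drawn. C2 keeps its group. That settles what has to happen, and I move on to what the forecaster made of it.

The forecaster expected the terminal carbon C7 to attack the methylene carbon C1. It reasoned that C7 would be the more nucleophilic alkyne carbon. It thought that the group on C2 would leave C2 slightly electron-poor, and that N5 would attack there. The forecaster reasoned that the ring carbonyl would spread the charge on N5. That should damp N5 and push N5-C2 to a longer distance at the transition state. The forecaster guessed a distance for each forming bond. The alkyne should be only partly bent at that point. The forecaster concluded that the transition state would be central.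

The barrier came from a separate line of thought. The forecaster reasoned that counting from two separated molecules would add an entropic cost for bringing them together and freezing rotations. It expected a free-energy barrier with that cost built in.

That is the whole forecast. I turn to the calculation and take one question at a time.

Is there a saddle point to talk about? The optimised structure has a single imaginary frequency of 383i cm-1.

I begin with the new carbon-carbon bond. The saddle point has a C1-C7 distance of 2.16 Å at the transition state. The forecast of 2.18 Å for C1-C7 came out 0.02 Å too long, which counts as a hit.

Next, the new bond at nitrogen. The same structure has an N5-C2 distance of 2.37 Å. The forecast of 2.45 Å for N5-C2 came out 0.08 Å too long, which counts as a hit.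

Where do these two bonds end up? The path closes with a C1-C7 distance of 1.51 Å at the product end of the path and an N5-C2 distance of 1.39 Å.

Distances alone leave the electrons out, so I go to bond orders. Bond orders are Wiberg bond orders in the IAO basis and charges are IAO charges, at B3LYP-D3(BJ)/def2-SVP.

The forming bonds stand at a C1-C7 bond order of 0.35 at the transition state and an N5-C2 bond order of 0.22. The two drawn multiple bonds stand at a C1-N9 bond order of 1.40 and a C7-C2 bond order of 2.52.

How far have the forming bonds come? C1-C7 has made 34% of its change in bond order. N5-C2 has made 20% of its change in bond order. The two forming bonds have made 27% of their change in bond order on average. The blind forecast that the transition state would be central does not hold: the transition state is early.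

Now the course of the path. Along the path the bonds change in one stage. Along the path N5-C2 lags behind C1-C7. The saddle point has a synchronicity of 0.74 at the transition state. In the imaginary mode, C1-C7 makes up 75% of the stretching of the two forming bonds in the imaginary mode, and N5-C2 makes up 25% of the stretching of the two forming bonds in the imaginary mode.

Energies are next. Energies are given in free energy (harmonic, 1 atm) at ωB97M-V/def2-TZVP//B3LYP-D3(BJ)/def2-SVP in the gas phase and a barrier is counted from the separated molecules, unless something else is named.

What does it cost to bring each partner into its saddle-point shape? For partner A the calculation has an electronic distortion energy of partner A of 11.2 kcal/mol at B3LYP-D3(BJ)/def2-SVP in the gas phase. For partner B it has an electronic distortion energy of partner B of 10.6 kcal/mol at B3LYP-D3(BJ)/def2-SVP in the gas phase. Once the two partners meet, there is an electronic interaction energy of -21.8 kcal/mol between the two distorted partners at the transition state at B3LYP-D3(BJ)/def2-SVP in the gas phase.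

I look at the far end of the step before the top. The two sides are separated by a reaction energy of -45.3 kcal/mol at ωB97M-V/def2-TZVP//B3LYP-D3(BJ)/def2-SVP in the gas phase, in free energy (harmonic, 1 atm), between the separate, relaxed molecules of the two sides.

One question remains. How high is the barrier?

Level after level on the same structures (the saddle point and the minima on both sides, from B3LYP-D3(BJ)/def2-SVP), the barrier in free energy (harmonic, 1 atm) above the separated molecules in the gas phase reads 15.3 kcal/mol at B3LYP-D3(BJ)/def2-SVP, 14.3 kcal/mol at B3LYP-D3(BJ)/6-31G(d), 19.5 kcal/mol at PBE0-D3(BJ)/def2-TZVP, 21.2 kcal/mol at ωB97X-D/6-311+G(d,p) and 21.1 kcal/mol at ωB97M-V/def2-TZVP. The blind forecast of 28.0 kcal/mol for the barrier in free energy (harmonic, 1 atm) above the separated molecules at ωB97M-V/def2-TZVP//B3LYP-D3(BJ)/def2-SVP in the gas phase came out 6.9 kcal/mol too high.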